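How high is the barrier for this step, and what exactly is that number counted from?

Let us begin with the drawing and take it slowly: `CC(=O)OC[C@:4](C(C)C)([C:2](=[O:9])[O-:5])[N+:7](=O)[O-]>>CC(=O)OC[C:4](C(C)C)=[N+:7]([O-])[O-].[C:2](=[O:9])=[O:5]`. Look at C4 on the left. It carries four groups: the isopropyl group, the acetoxymethyl arm, the nitro group through N7 and the carboxylate through C2. N7 bears a formal positive charge, and O5 on C2 bears a formal negative one. The single bond drawn as breaking is C2-C4. On the right, C4-N7 rises to a double bond, the double bond from N7 to oxygen drops to a single bond, and C2 stands doubly bound to both O5 and O9 in carbon dioxide.

The step drawn here, read from left to right, is a loss of carbon dioxide from a nitroacetate anion.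

Before any calculation, what might one guess from these structures? The forecaster reasoned that the two electrons of C2-C4 would stay on C4. That pair should then flow into the nitro group, with the charge shared by its two oxygens. The forecaster argued that this would make the fragmentation easy. It thought that the charge would simply move from the carboxylate oxygens to the nitro oxygens. For the overall energy, the release of stable carbon dioxide and the spread-out anion should favour the products. The forecaster judged that the lost carbon-carbon bond would not be fully repaid, and that the step would still run downhill.

Now for numbers, and every number needs its convention. Here the level is ωB97M-V/def2-TZVP//B3LYP-D3(BJ)/ma-def2-SVP (with p functions on hydrogen) in a conductor-like polarizable continuum model of water, energies are told in electronic energy and a barrier is measured from the reactant at its lowest located minimum, save where something else is named; the geometries were optimised in that medium too. The calculation finds a barrier of 15.5 kcal/mol at ωB97M-V/def2-TZVP//B3LYP-D3(BJ)/ma-def2-SVP (with p functions on hydrogen) in a conductor-like polarizable continuum model of water, in electronic energy, above the reactant at its lowest located minimum. The blind forecast of 16.0 kcal/mol for the barrier in electronic energy above the reactant at its lowest located minimum at ωB97M-V/def2-TZVP//B3LYP-D3(BJ)/ma-def2-SVP (with p functions on hydrogen) in a conductor-like polarizable continuum model of water was 0.5 kcal/mol too high, which counts as a hit.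

So much for the height; now your second question, the starting point of the count. The path has a starting point of its own, and from there comes a barrier of 15.5 kcal/mol at ωB97M-V/def2-TZVP//B3LYP-D3(BJ)/ma-def2-SVP (with p functions on hydrogen) in a conductor-like polarizable continuum model of water, in electronic energy, above the minimum at the reactant end of the path.

The level of theory is the next thing a student can vary, so let us hold the geometries still and change only that: one set of structures, the saddle point and the minima on both sides as optimised at B3LYP-D3(BJ)/ma-def2-SVP (with p functions on hydrogen), gives a barrier in electronic energy above the reactant at its lowest located minimum in a conductor-like polarizable continuum model of water of 11.2 kcal/mol at B3LYP-D3(BJ)/ma-def2-SVP (with p functions on hydrogen), 12.2 kcal/mol at PBE0-D3(BJ)/def2-TZVP, 13.9 kcal/mol at ωB97X-D/def2-TZVP and 15.5 kcal/mol at ωB97M-V/def2-TZVP.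

Finally, where does the step lead? The path ends with a reaction energy of 8.6 kcal/mol at ωB97M-V/def2-TZVP//B3LYP-D3(BJ)/ma-def2-SVP (with p functions on hydrogen) in a conductor-like polarizable continuum model of water, in electronic energy, between the minima at the two ends of the path. The geometry's own level has a reaction energy of 6.1 kcal/mol at B3LYP-D3(BJ)/ma-def2-SVP (with p functions on hydrogen) in a conductor-like polarizable continuum model of water, in electronic energy, between the minima at the two ends of the path. The separated products come with a reaction energy of 12.4 kcal/mol at ωB97M-V/def2-TZVP//B3LYP-D3(BJ)/ma-def2-SVP (with p functions on hydrogen) in a conductor-like polarizable continuum model of water, in electronic energy, between the separate, relaxed molecules of the two sides. On the energy of the whole step, the blind forecast of -8.0 kcal/mol for the reaction energy in electronic energy between the separate, relaxed molecules of the two sides at ωB97M-V/def2-TZVP//B3LYP-D3(BJ)/ma-def2-SVP (with p functions on hydrogen) in a conductor-like polarizable continuum model of water was 20.4 kcal/mol too low.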